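The question: which bonds change in `c1ccc(O/[CH:4]=[CH:1]\[CH2:2][N:5]=[N+:7]=[N-:9])cc1>>c1ccc(O[C@@H:4]([N:9]=[N+:7]=[N-:5])[CH:1]=[CH2:2])cc1`, and what barrier does the calculation give for that step?

In the reactant `[N-:9]=[N+:7]=[N:5][CH2:2]/[CH:1]=[CH:4]\Oc1ccccc1`, the azide group sits on C2 through N5, and C2 is a methylene carbon next to the C1-C4 double bond. The phenoxy group sits on C4 through its oxygen, and it is drawn cis to C2 across that double bond. The product is `C=C[C@H](N=[N+]=[N-])Oc1ccccc1`. The step drawn here, read from left to right, is a [3,3]-sigmatropic shift of an allylic azide (Winstein rearrangement).

The new bond N9-C4 forms between the terminal nitrogen of the azide group and the carbon that bears the phenoxy oxygen. N5-C2 breaks at the other end of the azide group. C1-C4 drops to a single bond, and C2-C1 rises to a double bond. C1 and C2 are a vinyl group on C4 in the product, with C2 as its methylene end. N9 carries the formal negative charge in the reactant, and N5 carries it in the product, where N5 is the terminal nitrogen. C4 bears hydrogen, oxygen, N9 and C1 in the product, and it is drawn with one defined configuration.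

Every barrier is taken from the reactant at its lowest located minimum; all barriers rest on electronic energies from B3LYP-D3(BJ)/def2-SVP; the geometries are those optimised in the gas phase, and a solvent model enters by single-point energies on them. This step's barrier is 23.0 kcal/mol in the gas phase and 21.1 kcal/mol in a conductor-like polarizable continuum model of acetonitrile; the shift with the change of medium is -1.9 kcal/mol. Across the 140 steps counted in this class, the shift of the barrier has -1.7 kcal/mol as its median and -2.6 kcal/mol to -0.7 kcal/mol as the span of eight in ten; this step, itself counted, lies within that span. For a further step that belongs to this class, the class's rule gives that step's barrier in the conductor-like model of acetonitrile as the one in the gas phase less 1.7 kcal/mol, the margin being 1.0 kcal/mol (so far does the span reach from its median); that margin is on the change of medium alone; with 1.0 kcal/mol of margin on 1.7 kcal/mol, eight cases of ten share the sign of the shift, while its size runs from -2.6 kcal/mol to -0.7 kcal/mol. Worked through for this step, 23.0 kcal/mol less 1.7 kcal/mol equals 21.3 kcal/mol; computed in the conductor-like model of acetonitrile, the barrier is 21.1 kcal/mol, a distance of 0.2 kcal/mol, inside the margin; the barrier in the gas phase, left as it is, lies 1.9 kcal/mol from the value computed in the conductor-like model of acetonitrile.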